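In the reactant `CC(=O)/[CH:8]=[CH:4]\[O:9][CH2:7]/[CH:6]=[CH:2]/C` the ether oxygen O9 links two alkenes. On one side stands the enol ether double bond C8-C4, and C8 carries an acetyl group. On the other side O9 is joined to the methylene carbon C7, next comes C6, and C2 bears a methyl group.

Which bonds must change? The new bond C8-C2 forms and O9-C7 breaks. C4-O9 rises to a double bond, C7-C6 rises to a double bond, C8-C4 drops to a single bond and C6-C2 drops to a single bond. The product `CC(=O)[C@@H:8]([C@@H:2](C)[CH:6]=[CH2:7])[CH:4]=[O:9]` has an aldehyde at C4 and a vinyl group. At the transition state the reacting atoms form a ring of six atoms in a chair shape.

How high would the climb be? The forecaster reasoned that the acetyl group polarizes C8 and that some charge separation at the saddle point would bring the barrier below that of an unsubstituted allyl vinyl ether. The methyl group on C2 was expected to count for little. The forecaster thought that the conjugation from the ether oxygen through the alkene to the ketone stabilizes the reactant and that its loss would moderate a clearly negative reaction energy.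

One convention comes before any energy: unless something else is named, an energy here is an electronic energy at ωB97M-V/def2-TZVP on geometries from B3LYP-D3(BJ)/def2-SVP in the gas phase, and a barrier is counted from the reactant at its lowest located minimum. For this saddle point the calculation finds a barrier of 30.7 kcal/mol in electronic energy above the reactant at its lowest located minimum at ωB97M-V/def2-TZVP//B3LYP-D3(BJ)/def2-SVP in the gas phase. On the height of the climb, the blind forecast of 27.0 kcal/mol for the barrier in electronic energy above the reactant at its lowest located minimum at ωB97M-V/def2-TZVP//B3LYP-D3(BJ)/def2-SVP in the gas phase came out 3.7 kcal/mol too low. Across the step there is a -11.4 kcal/mol reaction energy in electronic energy between the separate, relaxed molecules of the two sides at ωB97M-V/def2-TZVP//B3LYP-D3(BJ)/def2-SVP in the gas phase. The blind forecast of -16.0 kcal/mol for the reaction energy in electronic energy between the separate, relaxed molecules of the two sides at ωB97M-V/def2-TZVP//B3LYP-D3(BJ)/def2-SVP in the gas phase came out 4.6 kcal/mol too low.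

What do the other kinds of energy give? With vibrations included, going from electronic energy to electronic energy with zero-point energy at B3LYP-D3(BJ)/def2-SVP in the gas phase lowers the barrier, counted from the reactant at its lowest located minimum, by 1.7 kcal/mol. Next, going from electronic energy to enthalpy at B3LYP-D3(BJ)/def2-SVP in the gas phase lowers the barrier, counted from the reactant at its lowest located minimum, by 2.0 kcal/mol. The free energy of activation is the free-energy difference between the saddle point and the reactant, thermal and entropic terms included. The harmonic treatment yields a barrier of 30.6 kcal/mol in free energy (harmonic, 1 M) above the reactant at its lowest located minimum at ωB97M-V/def2-TZVP//B3LYP-D3(BJ)/def2-SVP in the gas phase. The other treatment of the low modes yields a barrier of 29.9 kcal/mol in free energy (low modes after Grimme, 1 M) above the reactant at its lowest located minimum at ωB97M-V/def2-TZVP//B3LYP-D3(BJ)/def2-SVP in the gas phase.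

What do other levels give on the same geometries? Side by side, with the saddle point and the minima on both sides kept as optimised at B3LYP-D3(BJ)/def2-SVP, the barrier in electronic energy above the reactant at its lowest located minimum in the gas phase comes to 24.8 kcal/mol at B3LYP-D3(BJ)/def2-SVP, 23.6 kcal/mol at B3LYP-D3(BJ)/6-31G(d), 32.0 kcal/mol at ωB97X-D/def2-SVP and 30.7 kcal/mol at ωB97M-V/def2-TZVP. Against the geometry's own level, going from B3LYP-D3(BJ)/def2-SVP to ωB97X-D/def2-SVP//B3LYP-D3(BJ)/def2-SVP, in electronic energy in the gas phase, raises the barrier, counted from the reactant at its lowest located minimum, by 7.2 kcal/mol.

Which change comes with a medium? In the one model, going from the gas phase to the SMD (solvation model based on density) continuum model of acetonitrile at B3LYP-D3(BJ)/def2-SVP, in electronic energy, moves the barrier, counted from the reactant at its lowest located minimum, by 0.5 kcal/mol, which counts as about the same. For the other solvent, going from the gas phase to the SMD (solvation model based on density) continuum model of toluene at B3LYP-D3(BJ)/def2-SVP, in electronic energy, moves the barrier, counted from the reactant at its lowest located minimum, by 0.7 kcal/mol, which counts as about the same.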